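`C[S:2][O:5][C@@H:6](c1cccc(F)c1)[C:7]#[CH:3]`

Notes to self, reading the structures as drawn. S2 carries a methyl group and a single bond to O5. O5 bridges S2 and C6. C6 bears one hydrogen, a phenyl ring with fluorine meta to the point of attachment, and the alkyne carbon C7, which makes C6 both benzylic and propargylic. C7 is triple-bonded to C3, the terminal alkyne carbon, and C3 has one hydrogen on it. The step as drawn: `C[S:2][O:5][C@@H:6](c1cccc(F)c1)[C:7]#[CH:3]>>C[S@@:2]([CH:3]=[C:7]=[CH:6]c1cccc(F)c1)=[O:5]`. The step drawn here, read from left to right, is a [2,3]-sigmatropic rearrangement of a propargylic sulfenate to an allenyl sulfoxide.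

One molecule goes in and one comes out, with the same atoms on both sides and no formal charges drawn on either. The reacting atoms run as a chain, S2, O5, C6, C7, C3, and the two ends of that chain, S2 and C3, are the pair that gets joined. At the saddle point these reacting atoms form a ring of five atoms. C3-S2 forms, giving a new bond from the terminal carbon to sulfur. C6-O5 breaks, which takes the benzylic carbon off oxygen. O5-S2 rises to a double bond, and S2 now bears the methyl group, O5 and C3. C7-C6 rises to a double bond, and C3-C7, triple in the reactant, is a double bond in the product, so C7 is the central carbon of the new allene. C3 and C6 each keep their one hydrogen, and the aryl ring stays on C6. The drawn stereocentre sits at C6 in the reactant and at S2 in the product.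

Barriers from the reactant at its lowest located minimum, in electronic energy, in the gas phase, on geometries optimised at B3LYP-D3(BJ)/def2-SVP. The barrier of this step: 18.9 kcal/mol at B3LYP/def2-SVP; 18.4 kcal/mol at B3LYP-D3(BJ)/def2-SVP; the move, -0.5 kcal/mol. For that change the class's median is -2.3 kcal/mol over 42 steps computed alike; eight of ten lie between -4.0 kcal/mol and -0.5 kcal/mol; this step lies at the upper edge of that span. A next step of this class computed alike: its barrier at B3LYP/def2-SVP plus the class's median, give or take 1.8 kcal/mol, is what to expect at B3LYP-D3(BJ)/def2-SVP: it held in eight of ten or more of these steps. This step's own sum, 16.6 kcal/mol, misses its barrier at B3LYP-D3(BJ)/def2-SVP by 1.8 kcal/mol: within the allowance; with nothing added the two barriers lie 0.5 kcal/mol apart; this step is itself among the 42 steps counted.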